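What sits at the reacting atoms, read off the drawing: `O=[c:7]1[o:2][c:5](-c2cccc(-c3cccc(Cl)c3)c2)[n:9][s:8]1>>O=[C:7]=[O:2].Clc1cccc(-c2cccc([C:5]#[N+:9][S-:8])c2)c1`. As drawn, from left to right, this step is a loss of carbon dioxide from a 1,3,4-oxathiazol-2-one to a nitrile sulfide. The reactant is a neutral five-membered ring, and its ring atoms run C7, O2, C5, N9, S8 and back to C7. C7 is the carbonyl carbon: it bears an exocyclic oxygen by a double bond and has O2 and S8 as its ring neighbours. C5 carries the one carbon substituent of the ring. That substituent is a phenyl ring, and at its meta position sits a second phenyl ring, which carries a chlorine meta to the link between the two. C5 is also joined to O2 by a single bond and to N9 by a double bond as drawn. N9 and S8 bear no substituent; they are joined to each other by a single bond, drawn on both sides of the arrow. Two bonds of the ring break: C5-O2 and S8-C7. That cuts the ring in two places and leaves two fragments: O2 and C7 with its exocyclic oxygen on one side, and C5, N9 and S8 with the biaryl on the other. C7-O2 rises to a double bond, and C7 now bears two double bonds to oxygen in carbon dioxide. In the other product C5-N9 is drawn as a triple bond, C5 bears the biaryl, N9 bears a formal positive charge, and S8, now bonded to N9 alone, bears a formal negative charge. Counted from the reactant at its lowest located minimum: electronic energies, gas phase, geometries from B3LYP-D3(BJ)/def2-SVP throughout. The barrier of this step: 33.8 kcal/mol at B3LYP-D3(BJ)/def2-SVP; 41.4 kcal/mol at ωB97M-V/def2-TZVP; the move, +7.6 kcal/mol. In its class, 97 steps computed alike, the same change comes to +7.5 kcal/mol in the median and to between +6.5 kcal/mol and +8.0 kcal/mol in eight of ten: this step lies inside that span. What to allow for on a next step of this class computed alike: 1.0 kcal/mol around the barrier at B3LYP-D3(BJ)/def2-SVP with the class's median added, as in eight of ten or more of these steps. This step's own sum, 41.3 kcal/mol, misses its barrier at ωB97M-V/def2-TZVP by 0.1 kcal/mol: within the allowance.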